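Start with the groups at the reacting atoms, as drawn: `Fc1ccccc1[C@@H:4]1[CH:1]=[CH:7][O:5]1>>Fc1ccccc1/[CH:4]=[CH:1]/[CH:7]=[O:5]`. C4 carries one hydrogen and a fluorophenyl group, and it is the one labelled atom with a substituent other than hydrogen. The fluorine stands ortho on that aryl ring, on the carbon next to the one bonded to C4. C1 and C7 carry one hydrogen each. O5 carries nothing beyond its two ring bonds. C4 is also the one stereocentre of the reactant, drawn with a defined configuration.

The step drawn here, read from left to right, is a four-electron ring opening of a 2H-oxete.

Now the two structures in turn, for my own later reference. The reactant `Fc1ccccc1[C@@H:4]1[CH:1]=[CH:7][O:5]1` has a four-membered ring of three carbons and one oxygen. Going round it: C4, C1, C7, O5, back to C4. The ring double bond lies between C1 and C7, so O5 is bonded to an alkene carbon on one side, C7, and to a saturated carbon on the other, C4. C4 is bonded to the aryl ring and to C1, which makes it both benzylic and allylic as drawn.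

The product `[O:5]=[CH:7]/[CH:1]=[CH:4]/c1ccccc1F` is an open-chain aldehyde with the same atoms. C7 is now the aldehyde carbon and O5 the carbonyl oxygen. C1 and C4 are the alkene carbons, with the aryl group still on C4. That alkene is drawn trans: the aryl group and C7 stand on opposite sides of it. The four reacting atoms now form a chain, C4, C1, C7, O5, and the ring is gone.

Bond by bond: O5-C4 breaks, and nothing forms as a new connection between atoms. O5-C7 rises to a double bond. C1-C4 rises to a double bond. C7-C1 drops to a single bond. No hydrogen changes its carbon. C4 keeps its hydrogen and its aryl group and becomes an alkene carbon, so the stereocentre disappears along with the ring. Three of the four changes are changes of order between atoms that stay bonded. The one connection actually cut is O5-C4. The bond to watch along the path is O5-C4.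

Energies are electronic, at B3LYP-D3(BJ)/def2-SVP in the gas phase, counted from the minimum at the reactant end of the path; how far a bond has come means the share made of its change in Wiberg bond order between the path's two ends. This step's barrier is 17.3 kcal/mol and its reaction energy -34.7 kcal/mol. The saddle point has O5-C4 at 1.96 Å (bond order 0.51). There the breaking bond has come 46% of its way; in its class, 216 steps computed alike, the median is 48% and eight of ten lie between 45% and 57%: this step lies at the lower edge of that span, within a point of its end. Up to a reaction energy of -27.6 kcal/mol, their median, these steps make up the more downhill half, with saddle points at a median of 48%; the other half at 50%: 2 points apart, the more downhill half the less far along, but step by step the tie is weak (a correlation of +0.23 between reaction energy and progress; under +0.50): in this class the two halves do not part clearly; this step is of the more downhill half. Beside two other classes computed alike, from the most downhill on, each with its median reaction energy and the median of how far the bonds have come at its saddle points: 177 steps of the kind an epoxidation of an alkene by a peracid (the Prilezhaev reaction): -53.6 kcal/mol, 27%; this step's own class, 216 steps: -27.6 kcal/mol, 48%; 386 steps of the kind a cheletropic loss of carbon monoxide from a cyclic ketone to a diene: +28.9 kcal/mol, 58%. Eight of ten or more of the steps of this step's class keep within 9 points of its median; allow for as much on a next step of the class.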